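A: Take the structures in `Cl[C:3][CH2:2]C1OCCO1>>Cl/[CH:3]=[CH:2]/C1OCCO1`. C3 carries a chlorine and is bonded to C2, and no hydrogen stands on it. C2 carries two hydrogens, one of them H2, and also the carbon of a five-membered ring. That ring holds two oxygens, and the carbon bonded to C2 stands between them.

B: Which bonds have to change?

A: H2-C3 forms and H2-C2 breaks. C2-C3 rises to a double bond, as the product is drawn. The five-membered ring is drawn alike on both sides.

A: As drawn, from left to right, this step is a 1,2-shift of hydrogen in a singlet carbene.

B: Where do the structures on this path come from?

A: The saddle point and the minima on both sides were optimised at B3LYP-D3(BJ)/def2-SVP. Every other level here is a single point on those structures.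

B: Then the open questions are plain. What does going to each other level do to the barrier? What barrier stands at each one? And what reaction energy comes with each level?

A: Let me fix the convention: unless something else is named, an energy here is an electronic energy at B3LYP-D3(BJ)/def2-SVP in the gas phase and a barrier is counted from the reactant at its lowest located minimum. Taking the levels one functional after another, set against B3LYP-D3(BJ)/def2-SVP, PBE0-D3(BJ)/def2-SVP//B3LYP-D3(BJ)/def2-SVP lowers the barrier, counted from the reactant at its lowest located minimum, by 2.0 kcal/mol; both barriers are in electronic energy in the gas phase.

B: And the next level along?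

A: Set against B3LYP-D3(BJ)/def2-SVP, ωB97M-V/def2-TZVP//B3LYP-D3(BJ)/def2-SVP moves the barrier, counted from the reactant at its lowest located minimum, by 1.0 kcal/mol: the two values count as about the same; both barriers are in electronic energy in the gas phase.

B: What of the two levels that share a functional and differ in basis set?

A: With the one basis set, set against B3LYP-D3(BJ)/def2-SVP, ωB97X-D/6-311+G(d,p)//B3LYP-D3(BJ)/def2-SVP moves the barrier, counted from the reactant at its lowest located minimum, by 0.7 kcal/mol: the two values count as about the same; both barriers are in electronic energy in the gas phase. With the other, set against B3LYP-D3(BJ)/def2-SVP, ωB97X-D/def2-TZVP//B3LYP-D3(BJ)/def2-SVP moves the barrier, counted from the reactant at its lowest located minimum, by 0.5 kcal/mol: the two values count as about the same; both barriers are in electronic energy in the gas phase.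

B: Those are the shifts. What are the barriers themselves, level by level?

A: One set of structures, the saddle point and the minima on both sides as optimised at B3LYP-D3(BJ)/def2-SVP, gives a barrier in electronic energy above the reactant at its lowest located minimum in the gas phase of 12.0 kcal/mol at B3LYP-D3(BJ)/def2-SVP, 10.0 kcal/mol at PBE0-D3(BJ)/def2-SVP, 11.0 kcal/mol at ωB97M-V/def2-TZVP, 11.3 kcal/mol at ωB97X-D/6-311+G(d,p) and 11.5 kcal/mol at ωB97X-D/def2-TZVP.

B: Now the reaction energies, in the same order, starting from the level of the structures.

A: The step carries a -60.1 kcal/mol reaction energy between the reactant and the product, each at its lowest located minimum, in electronic energy at B3LYP-D3(BJ)/def2-SVP in the gas phase. Beside it stands a -61.1 kcal/mol reaction energy between the reactant and the product, each at its lowest located minimum, in electronic energy at PBE0-D3(BJ)/def2-SVP//B3LYP-D3(BJ)/def2-SVP in the gas phase. Next comes a -57.5 kcal/mol reaction energy between the reactant and the product, each at its lowest located minimum, in electronic energy at ωB97M-V/def2-TZVP//B3LYP-D3(BJ)/def2-SVP in the gas phase. The calculation then has a -58.8 kcal/mol reaction energy between the reactant and the product, each at its lowest located minimum, in electronic energy at ωB97X-D/6-311+G(d,p)//B3LYP-D3(BJ)/def2-SVP in the gas phase. The list closes with a -58.7 kcal/mol reaction energy between the reactant and the product, each at its lowest located minimum, in electronic energy at ωB97X-D/def2-TZVP//B3LYP-D3(BJ)/def2-SVP in the gas phase.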